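The isopropoxy member: `CC(C)O[C@@H:7]1[C:1](C)=[CH:6][S:4]1>>CC(C)O/[CH:7]=[C:1](\C)[CH:6]=[S:4]`. The 2-furyl member: `C[C:1]1=[CH:6][S:4][C@H:7]1c1ccco1>>C/[C:1]([CH:6]=[S:4])=[CH:7]\c1ccco1`. The two reactions shown share their class: either one, taken from left to right as drawn, is a four-electron ring opening of a 2H-thiete.

The two reactions differ at one position: C7 bears an isopropoxy group in the isopropoxy member and a 2-furyl group in the 2-furyl member. The isopropoxy group is attached to C7 through its oxygen atom, the 2-furyl group through a carbon atom of its ring. On the left-hand side of each reaction stands one molecule containing a four-membered ring of one sulfur and three carbon atoms. On the right-hand side stands one molecule in which that ring is gone, an open chain with its sulfur atom at the end. The bond changes as drawn are the same in both members. S4-C7 breaks. S4-C6 rises to a double bond. C1-C7 rises to a double bond. C6-C1 drops to a single bond. On the left-hand side the changed group sits directly on C7, an atom whose bonds change, and C7 is bonded to both S4 and C1. On the right-hand side the group remains on C7, which is now doubly bonded to C1 and detached from S4.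

The same structures, optimised at B3LYP-D3(BJ)/def2-SVP, are used for both kinds of energy, and the harmonic frequencies come from that level; a reaction energy is, for both members, the difference between the reactant and the product, each at its lowest located minimum, left-hand side subtracted from right-hand side; a difference of 1.0 kcal/mol or less is too close to call; above that, the lower reaction energy is the more negative or less positive one; the reaction energies compared come from the single level B3LYP-D3(BJ)/def2-SVP, for the gas phase; free energy is meant at 298.15 K, with each molecule as an ideal gas at 1 atm.

Taken in electronic energy, the reaction energy is -15.8 kcal/mol in the isopropoxy member's case and -15.6 kcal/mol in the 2-furyl member's; with a difference of 0.2 kcal/mol no lower member is named.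

The isopropoxy member has a reaction energy of -16.5 kcal/mol in free energy, the 2-furyl member one of -15.3 kcal/mol; the two differ by 1.2 kcal/mol, with the isopropoxy member the lower.

On paper, the 2-furyl member's reaction forwards and the isopropoxy member's backwards add up to an exchange, whose energy is the 2-furyl member's reaction energy less the isopropoxy member's.

Between electronic energy and free energy the shifts in reaction energy are -0.7 kcal/mol for the isopropoxy member, +0.3 kcal/mol for the 2-furyl member; the difference reads +0.2 kcal/mol in electronic energy and +1.2 kcal/mol in free energy and so changes by 1.0 kcal/mol.

Within the class (35 counted pairs from 31 reactions), 0.3 kcal/mol is the median size of a difference's change, 0.4 kcal/mol that of a reaction energy's shift; in eight pairs out of ten the change is 0.7 kcal/mol or less; a lower member is named in electronic energy in 26 pairs; in free energy that member stays lower in 26, gives way in none, and the call is too close in none; this pair is one of the pairs counted for the class.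

For one more pair from the class, take the difference in free energy to be its value in electronic energy: within 0.7 kcal/mol of that value eight times out of ten; of the 26 ranked pairs the ranking survives in 26; single reaction energies are shifted more, but less than twice as much: 0.4 kcal/mol against 0.3 kcal/mol in the median; the 0.7 kcal/mol reflects how the differences scatter, not how accurate the harmonic treatment is.

Held against that rule, this pair's difference changes by 1.0 kcal/mol, outside the rule's 0.7 kcal/mol; no ranking can be given in electronic energy; in free energy the isopropoxy member is the lower.

How often such an estimate holds was counted on some computed cases of the class; for further cases it may hold less often.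

B3LYP-D3(BJ)/def2-SVP puts the electronic reaction energies too low: on the same geometries ωB97M-V/def2-TZVP gives -9.6 kcal/mol for the isopropoxy member and -7.1 kcal/mol for the 2-furyl member. By those values the isopropoxy member has the lower reaction energy.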